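How high is the barrier when this amide turns about its nitrogen? Here is the whole molecule: `Cc1c2[nH]c(C(=O)O)cc(=O)c2cc[c:5]1[NH:1][C:7]([C:3](O)=[O:4])=[O:6]`. Reading it from the left, there are fused rings, a ring nitrogen with its hydrogen, a carboxylic acid on the carbon next to that nitrogen, a ring ketone across from it, and a methyl group on the ring carbon beside C5. From C5 hangs N1, which carries H1 and the chain C7-C3; C7 holds O6, and C3 holds O4 and a hydroxyl group. The moving part is C7-N1, the bond joining N1 to the first carbonyl carbon of that chain. What happens here is a rotation about the carbon-nitrogen bond in an N-aryl amide. Each end carries a passenger: the ring on N1 and the acid carbon C3 on C7. OrbMol v2 (a neural network potential) yielded the energies and structures.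

The forecaster worked from the structures, the kind of step and a remark on the starting form, and saw no number. The forecaster read the start as the familiar trans amide, with C5 beside O6 and H1 pointing to the acid side, and judged it especially comfortable: H1 could reach O4, the acid hydroxyl could lean towards O6, and the carbonyls could stay flat and anti. The end, a cis amide with H1 beside O6, looked crowded, with the aryl ring pressed against the acid group and forced to twist by the ortho methyl, and with the internal contacts lost, though the acid might recover some. That put the end well above the start, further than in a simple anilide. The barrier, the forecaster reasoned, came from breaking donation from the nitrogen lone pair into C7, a donation strengthened by the neighbouring carbonyl and weakened by the aryl ring competing for the pair, with no polar help from the gas phase. Losing the hydrogen bond on the way up added cost, and relief at the ortho methyl took a little back. At the saddle the forecaster pictured a pyramidal nitrogen with the partial double bond gone and C7-N1 stretched.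

Now for the numbers from the calculation. Numbers mean gas-phase electronic energy, measured from the starting form. The turn has to clear a 21.7 kcal/mol barrier. A single starting conformer underlies the barrier. For the barrier the forecast came to 16.0 kcal/mol, 5.7 kcal/mol too low. Then comes the balance between the end points. Counted from the start, the final form is 5.2 kcal/mol higher. For end minus start the forecast came to 6.5 kcal/mol, 1.3 kcal/mol too high. That leaves a barrier of 16.5 kcal/mol for the way back.

On to the geometry, starting with the bond that carries the motion. C7-N1 measures 1.43 Å at the saddle point, against 1.36 Å in the first minimum and 1.36 Å in the second minimum. For the axis at the saddle point the guess, 1.43 Å, equals what was computed. Now the bookkeeping of the turn. C5 and H1 trade places: C5 is on the side of O6 in the first minimum, H1 in the second minimum. In the first minimum the dihedral angle O6-C7-N1-H1 is about -170°, at the transition state 71°, in the second minimum about 0°. At the saddle point the dihedral angle O6-C7-N1-C5 comes to -69°; it is about -10° in the first minimum and about -170° in the second minimum. At the saddle point C5 and H1 straddle the carbonyl plane and lean toward O6. The angle sum at N1 goes from 358° in the first minimum to about 345° at the saddle point and to 360° in the second minimum. What becomes of the contact between H1 and O4? H1···O4 is 2.2 Å in the first minimum, 3.2 Å at the saddle point and 3.9 Å in the second minimum. The carbonyl and its neighbour deserve a line in the notes. C7-O6 is 1.19 Å in the transition structure, against 1.21 Å in the first minimum and 1.21 Å in the second minimum. C7-C3 moves from 1.54 Å through 1.53 Å at the saddle to 1.53 Å. Further out, the motion spreads. A turn about C5-N1 comes with the motion. C7-C3 turns as well on the way. The tilt about C7-C3, counted from flat, moves from about 5° through about 45° at the saddle to about 60°.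

Two things are worth writing down before closing the notes. Just one of the two paths over the top was followed. The last line concerns where the energies come from. OrbMol v2 imitates ωB97M-V in def2-TZVPD.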